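Look at the reactant `[H]/N=C1/[C:5](=[NH2+])[C@@H:6](N)[N:3]1[CH2-:7]` as drawn before you think about any energy. It holds a ring of four atoms. N3 is one of them, and outside the ring it carries the methylene carbon C7, which bears the formal negative charge. C6 is the ring carbon next to N3; it carries one hydrogen and an amino group. Its other ring neighbour is C5, which holds the positively charged iminium group outside the ring. The fourth ring atom is a carbon between C5 and N3, and it carries an imine group whose nitrogen bears a hydrogen.

Now look at the product `[H]/N=C(/[C:5](N)=[CH:6]/N)[N:3]=[CH2:7]`. What has happened to the ring? It is gone. C6-N3 breaks, and an open chain is left. C7-N3 rises to a double bond, so the negative charge drawn on C7 disappears. C5-C6 rises to a double bond too, and the nitrogen on C5 is now drawn as a plain amino group, so the positive charge disappears as well. One bond is broken, no bond forms, and both formal charges are gone.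

Where do the geometries come from? The saddle point of this ring opening and the minima on both sides of it were optimised at B3LYP-D3(BJ)/def2-SVP in the gas phase; every other level you meet below is a single point on those structures.

That leaves you with open questions. How high is the barrier to breaking C6-N3? And by how much does that number differ when you leave the geometry's own level? A word on conventions: what follows is electronic energy at B3LYP-D3(BJ)/def2-SVP in the gas phase wherever nothing else is named, with each barrier counted from the minimum at the reactant end of the path.

Take the shifts level by level. What happens when you keep the basis set and leave out the dispersion term? Set against B3LYP-D3(BJ)/def2-SVP, B3LYP/def2-SVP//B3LYP-D3(BJ)/def2-SVP moves the barrier, counted from the minimum at the reactant end of the path, by 0.1 kcal/mol, which counts as about the same, both in electronic energy in the gas phase. Next you go to another level with another basis set: set against B3LYP-D3(BJ)/def2-SVP, M06-2X/def2-TZVP//B3LYP-D3(BJ)/def2-SVP moves the barrier, counted from the minimum at the reactant end of the path, by 0.6 kcal/mol, which counts as about the same, both in electronic energy in the gas phase. And for the third of the other levels, set against B3LYP-D3(BJ)/def2-SVP, ωB97M-V/def2-TZVP//B3LYP-D3(BJ)/def2-SVP moves the barrier, counted from the minimum at the reactant end of the path, by 0.1 kcal/mol, which counts as about the same, both in electronic energy in the gas phase.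

Now for the barriers themselves, in the same order of levels: with the saddle point and the minima on both sides kept as optimised at B3LYP-D3(BJ)/def2-SVP, the barrier in electronic energy above the minimum at the reactant end of the path in the gas phase comes to 4.5 kcal/mol at B3LYP-D3(BJ)/def2-SVP, 4.6 kcal/mol at B3LYP/def2-SVP, 5.1 kcal/mol at M06-2X/def2-TZVP and 4.4 kcal/mol at ωB97M-V/def2-TZVP.

What does the ring opening release? At the geometry's own level the step has a -42.8 kcal/mol reaction energy in electronic energy between the minima at the two ends of the path at B3LYP-D3(BJ)/def2-SVP in the gas phase. Leaving out the dispersion term, you find a -42.2 kcal/mol reaction energy in electronic energy between the minima at the two ends of the path at B3LYP/def2-SVP//B3LYP-D3(BJ)/def2-SVP in the gas phase. The next level yields a -46.3 kcal/mol reaction energy in electronic energy between the minima at the two ends of the path at M06-2X/def2-TZVP//B3LYP-D3(BJ)/def2-SVP in the gas phase. The third of the single points comes out with a -48.0 kcal/mol reaction energy in electronic energy between the minima at the two ends of the path at ωB97M-V/def2-TZVP//B3LYP-D3(BJ)/def2-SVP in the gas phase.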